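The bonds to make and break can be read from `C[Si:1](C)(C)[N:2](c1ccc(Cl)cc1)[CH:7]=[O:8]>>C[Si:1](C)(C)[O:8]/[CH:7]=[N:2]/c1ccc(Cl)cc1`: Si1-O8 forms and Si1-N2 breaks. The starting molecule is a formamide whose nitrogen, N2, carries no hydrogen. N2 bears three groups: the trimethylsilyl group through Si1, a para-chlorophenyl ring, and the formyl carbon C7. C7 bears one hydrogen and a double bond to O8. Si1 has three methyl groups and N2 as its four neighbours. The chlorine sits on the ring carbon opposite the one attached to N2. N2 and O8 are not bonded to each other; C7 stands between them, and the silicon travels across that one carbon. Product and starting molecule are isomers, with no atom gained or lost. What is new in the product is the chain of Si1, O8, C7 and N2: N2-C7 rises to a double bond, C7-O8 drops to a single bond, O8 now bears the trimethylsilyl group, and N2 has C7 and the chlorophenyl ring as its two neighbours. We have computed 31 reactions of this reaction's class ourselves and counted them into a card (a summary in numbers, counted over reactions of one class); as drawn, each of them is a 1,3-shift of a silyl group from nitrogen to oxygen; all of them start from a carboxamide with a silyl group on nitrogen; their size: 12 to 18 non-hydrogen atoms in all. A barrier counts from the minimum at the reactant end of the path; all energies are electronic, at ωB97M-V/def2-TZVP//B3LYP-D3(BJ)/def2-SVP in the gas phase. Eight of ten barriers of the card lie between 12.9 kcal/mol and 20.1 kcal/mol; the median is 18.5 kcal/mol. With each member left out in turn, the median of the others misses its barrier by 2.6 kcal/mol on the mean and comes within two kcal/mol for 55% of them. Estimated from the other members alone, this reaction's barrier is 18.3 kcal/mol. Calculated, this reaction's barrier is 18.6 kcal/mol. The range of eight in ten of the card's barriers has this one inside it. Estimate and calculation lie 0.3 kcal/mol apart, the estimate too low; on the mean the card errs by 2.6 kcal/mol, so this miss is the smaller. At the saddle point, Si1-O8 spans 1.99 Å to 2.06 Å over the card's middle eight tenths, is estimated at 2.04 Å and calculated at 2.01 Å; Si1-N2 spans 2.02 Å to 2.11 Å over the card's middle eight tenths, is estimated at 2.08 Å and calculated at 2.13 Å.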